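In the labelled reaction `C/[C:3](=[CH:2]/[C:5](c1ccncc1)=[O:9])[O:8][CH:4]=O>>C[C:3](/[CH:2]=[C:5](/c1ccncc1)[O:9][CH:4]=O)=[O:8]`, C3 carries a methyl group and the oxygen O8, and O8 carries the formyl group, whose carbon is C4. C2 bears a single hydrogen and joins C3 to C5. C5 is a ketone carbon: it holds the carbonyl oxygen O9 and a pyridine ring, attached at the ring carbon opposite the ring nitrogen. The reactant is thus an enol formate with a ketone group joined to C2. As drawn, O8 and C5 stand on the same side of the C3-C2 double bond. The two oxygens O8 and O9 are linked through three carbons, C3, C2 and C5.

The product holds the same atoms in a new arrangement. C3 is now the ketone carbon, with O8 as its carbonyl oxygen and the methyl group still attached, so an acetyl group stands on C2. C5 keeps the pyridine ring and O9, and O9 now carries the formyl group. The carbon-carbon double bond lies between C2 and C5, with O9 and C3 on the same side of it.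

Setting the two structures side by side, the formyl group has passed from one oxygen to the other, and the ketone and the enol ester have changed places along the chain. At C4, O8-C4 breaks and O9-C4 forms in the same step. Along the chain, C2-C3 drops to a single bond and C5-C2 rises to a double bond, while O9-C5 drops to a single bond and C3-O8 rises to a double bond. The methyl group and the pyridine ring keep their bonds, and the hydrogen and the second oxygen of the formyl group stay on C4. How high is the climb to the saddle point of this transfer?

No structure was relaxed in a solvent: each number there rests on single points at the gas-phase geometries and is set against the gas phase; energies are electronic, at B3LYP-D3(BJ)/def2-SVP, the barrier counted from the minimum at the reactant end of the path; 0.5 kcal/mol or less counts as about the same. The calculation finds a barrier of 10.5 kcal/mol in the gas phase for this transfer of the formyl group. With the conductor-like model, acetonitrile raises the barrier by 0.1 kcal/mol; toluene raises it by 0.1 kcal/mol: both count as about the same as in the gas phase. With SMD, acetonitrile lowers the barrier by 0.2 kcal/mol; toluene lowers it by 0.3 kcal/mol: both count as about the same as in the gas phase. For each solvent the two continuum models, the conductor-like one and SMD, give barriers within 0.5 kcal/mol of each other. Charges are IAO charges. The labelled atoms are the methyl-bearing carbon C3, the hydrogen-bearing carbon C2, the ring-bearing carbon C5, the formyl carbon C4 and the oxygens O8 and O9; at them O9-C4 forms, O8-C4 breaks, C5-C2 and C3-O8 rise to double bonds, and O9-C5 and C2-C3 drop to single bonds. At the transition state the labelled atoms bear about as much charge, signs aside, as at the reactant end of the path. Take 100 steps computed alike whose labelled atoms bear about as much charge, signs aside, at the transition state: acetonitrile in the conductor-like model lowers the barrier in 51 of them, leaves it about the same in 33 and raises it in 16; this step is among the 33 with about the same barrier; in SMD acetonitrile leaves this step's barrier about the same.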